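Notes to myself on one step, kept for later. The forecaster could see the structures, the bonds that change, the level, the medium and the question asked; it could see no number of the calculation.

Here is the step as drawn: `C[c:9]1[n:5][n:4][cH:8][n:7][n:2]1.C[C:11]([N+](=O)[O-])=[CH2:1]>>C[C@@:9]12[N:5]=[N:4][C@@H:8]([N:7]=[N:2]1)[C@:11](C)([N+](=O)[O-])[CH2:1]2`.

The step drawn here, read from left to right, is a Diels-Alder reaction of an azine with an alkene.

Partner A is `C[c:9]1[n:5][n:4][cH:8][n:7][n:2]1`, which bears N2, N4, N5, N7, C8 and C9, and partner B is `[CH2:1]=[C:11](C)[N+](=O)[O-]`, which bears C1 and C11.

Partner A is a six-membered ring of four nitrogens and two carbons. C8 carries a hydrogen and C9 a methyl group, and the two stand opposite each other in the ring. In partner B, C1 is the terminal methylene and C11 carries a methyl group and the nitro group. Two bonds form, C9-C1 and C8-C11, so C9 and C8 become bridgeheads of a bicyclic product. C1-C11 drops to a single bond, and N2-N7 and N5-N4 rise to double bonds. Nothing is drawn as breaking: all six ring atoms of partner A stay in the product.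

The forecaster expected the two new bonds to be quite uneven. It reasoned that the methyl group on C11 would push the occupied orbital density of the alkene toward C1. It thought C1 would be the easy carbon to reach. With a methyl and the nitro group on it, C11 should be harder to bring up to C8. The forecaster concluded that C9-C1 should be the more advanced bond, while C8-C11 should stay clearly longer. With one bond advanced and the other stretched, the forecaster expected a central transition state.

On the energy side, the forecaster pictured partner A as a strongly electron-poor ring that should react best with electron-rich partners. It judged partner B to be electron-poor as well, and it expected the mismatch to push the barrier above what an electron-rich alkene would need. It also assumed that the general ease of this kind of reaction would keep the barrier in check.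

Now the calculation, starting with the saddle point itself. The optimised structure has a single imaginary frequency of 482i cm-1, and the path has a single stage.

For the bond from the methylene end, the optimised structure has C9-C1 at 2.08 Å at the transition state. The forecast of 2.15 Å for C9-C1 came out 0.07 Å too long, which counts as a hit.

At the other pair of carbons, the geometry shows C8-C11 at 2.17 Å. The forecast of 2.55 Å for C8-C11 came out 0.38 Å too long.

Then come the finished bonds: C9-C1 at 1.55 Å at the product end of the path and C8-C11 at 1.56 Å.

By bond order is meant the Wiberg bond order in the IAO basis, by charge the IAO charge, at B3LYP-D3(BJ)/def2-SVP.

How far have these two bonds come at the transition state? The two new bonds carry a C9-C1 bond order of 0.41 at the transition state and a C8-C11 bond order of 0.34. C9-C1 has covered 43% of the way to its product bond order, and C8-C11 has covered 37% of the way to its product bond order. C9-C1 makes up 55% of the stretching of the two forming bonds in the imaginary mode, and C8-C11 makes up 45% of the stretching of the two forming bonds in the imaginary mode. Among the bonds already present, the calculation has a C1-C11 bond order of 1.44 at the transition state, an N2-N7 bond order of 1.61 and an N5-N4 bond order of 1.62. The two forming bonds have made 40% of their change in bond order on average. The blind forecast that the transition state would be central holds: this is a central transition state.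

The energies come next. What follows is electronic energy at PBE0-D3(BJ)/def2-TZVP on geometries from B3LYP-D3(BJ)/def2-SVP in the gas phase wherever nothing else is named, with each barrier counted from the complex of the two partners. The whole step comes to a -20.4 kcal/mol reaction energy in electronic energy between the minima at the two ends of the path at PBE0-D3(BJ)/def2-TZVP//B3LYP-D3(BJ)/def2-SVP in the gas phase.

What about a continuum medium around the two molecules? Going from the gas phase to the SMD (solvation model based on density) continuum model of acetonitrile at B3LYP-D3(BJ)/def2-SVP, in electronic energy, raises the barrier, counted from the separated molecules, by 1.6 kcal/mol, and going from the gas phase to the SMD (solvation model based on density) continuum model of toluene at B3LYP-D3(BJ)/def2-SVP, in electronic energy, raises the barrier, counted from the separated molecules, by 3.1 kcal/mol.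

How high is the climb from the complex to the saddle point, with the geometries left as they are? With the saddle point and the minima on both sides kept as optimised at B3LYP-D3(BJ)/def2-SVP, the barrier in electronic energy above the complex of the two partners in the gas phase comes to 19.1 kcal/mol at B3LYP-D3(BJ)/def2-SVP, 18.6 kcal/mol at B3LYP-D3(BJ)/6-31G(d), 21.3 kcal/mol at ωB97M-V/def2-TZVP, 21.6 kcal/mol at ωB97X-D/def2-SVP and 16.6 kcal/mol at PBE0-D3(BJ)/def2-TZVP. The blind forecast of 22.0 kcal/mol for the barrier in electronic energy above the complex of the two partners at PBE0-D3(BJ)/def2-TZVP//B3LYP-D3(BJ)/def2-SVP in the gas phase came out 5.4 kcal/mol too high.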